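`COc1ccc([C:4]2=[CH:6][C@@H:2]3[O:9][C:5](=O)[C@@:10]2(F)[CH:11]=[CH:3]3)cc1>>O=[C:5]=[O:9].COc1ccc(-[c:4]2[c:10](F)[cH:11][cH:3][cH:2][cH:6]2)cc1`

`C[Si](C)(C)[C:4]1=[CH:6][C@@H:2]2[O:9][C:5](=O)[C@@:10]1(F)[CH:11]=[CH:3]2>>O=[C:5]=[O:9].C[Si](C)(C)[c:4]1[c:10](F)[cH:11][cH:3][cH:2][cH:6]1`

Read from left to right, both reactions drawn here are of one class: each is a retro-Diels-Alder loss of carbon dioxide from the bicyclic adduct of a 2-pyrone and an alkyne.

The single change between the two structures is the group on C4: the 4-methoxyphenyl member carries a benzene ring there, with a methoxy group at the ring carbon opposite the point of attachment, and the trimethylsilyl member carries a silicon atom with three methyl groups. Everything else in the two reactants is the same. Each is a bicyclic lactone with its bridgeheads at C2 and C10. Three two-atom bridges join these bridgeheads: C6 and C4, linked by a double bond; C3 and C11, also linked by a double bond; and O9 and C5, the ester bridge, in which C5 bears a carbonyl oxygen. C10 carries fluorine, and C2 carries hydrogen.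

In both reactions two bonds break, C10-C5 and C2-O9, and none forms. O9-C5 rises to a double bond. The varied group stands on neither of the breaking bonds: C4 is bonded directly to C10, which makes the group's point of attachment the neighbour of a reacting atom.

The products are carbon dioxide, made up of C5, O9 and the carbonyl oxygen, and a benzene ring built from C2, C3, C11, C10, C4 and C6. On that ring, fluorine on C10 and the varied group on C4 stand on adjacent carbons.

Gaps of 1.0 kcal/mol or less are left uncalled; each structure is the one optimised at B3LYP-D3(BJ)/def2-SVP, whatever the level of its energy; both members' barriers are counted from the reactant at its lowest located minimum; the kind of energy and the medium stay the same throughout: electronic energy, in the gas phase.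

At B3LYP/def2-SVP one finds a barrier of 12.4 kcal/mol for the 4-methoxyphenyl member and of 13.9 kcal/mol for the trimethylsilyl member: the two lie 1.5 kcal/mol apart, and the 4-methoxyphenyl member has the lower barrier.

At B3LYP-D3(BJ)/def2-SVP, the 4-methoxyphenyl member has a barrier of 11.8 kcal/mol and the trimethylsilyl member one of 13.2 kcal/mol: the two lie 1.4 kcal/mol apart, and the 4-methoxyphenyl member has the lower barrier.

Going from B3LYP/def2-SVP to B3LYP-D3(BJ)/def2-SVP, the barrier of the 4-methoxyphenyl member moves by -0.6 kcal/mol, that of the trimethylsilyl member by -0.7 kcal/mol; with its sign, as the trimethylsilyl member's barrier less the 4-methoxyphenyl member's, the gap reads +1.5 kcal/mol and then +1.4 kcal/mol: a move of 0.1 kcal/mol.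

Over 329 counted pairs, made of 247 reactions of this class, barriers move by 0.3 kcal/mol in the median, gaps by 0.1 kcal/mol, each taken without its sign; in eight of ten pairs the gap moves by 0.3 kcal/mol at most; of the 126 pairs with a called gap at B3LYP/def2-SVP the order is the same at B3LYP-D3(BJ)/def2-SVP for 116, the other way round for none and too close to call for 10; this pair is one of those counted.

Where a further pair of the class comes in, what the gap is at B3LYP/def2-SVP serves as the estimate at B3LYP-D3(BJ)/def2-SVP, and eight of ten stay within 0.3 kcal/mol of that; the barriers themselves move at least twice as far: 0.3 kcal/mol in the median against 0.1 kcal/mol; what is counted is what the change of level does to a pair's gap, not the error of either level.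

For this pair the gap's move is 0.1 kcal/mol: within the 0.3 kcal/mol that covers eight cases of ten; the order of the two holds, with the 4-methoxyphenyl member the lower at B3LYP/def2-SVP as at B3LYP-D3(BJ)/def2-SVP.

How often such an estimate holds was counted on some computed cases of the class; for further cases it may hold less often.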